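In the dipole `C[N-:4][N+:8]#[C:9]C(F)(F)F` the terminal nitrogen N4 carries a methyl group and the formal negative charge, N8 carries the formal positive charge, and C9 bears the trifluoromethyl group. In the alkyne `CC(=O)[C:7]#[CH:1]` the acetyl group sits on C7, while C1 holds only a hydrogen. The bonds C9-C1 and N4-C7 are new bonds, and they give the ring of `CC(=O)c1cc(C(F)(F)F)nn1C`. At the transition state the reacting atoms form a ring of five atoms.

The forecaster reasoned that the trifluoromethyl group would make C9 electrophilic and would also make the dipole a poorer donor toward an alkyne depleted by its acetyl group. It reasoned that the dipole is a reactive species of high energy, so the barrier should be neither very low nor high. For the reaction energy, the forecaster expected a strong release from two new sigma bonds and a stabilised ring.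

A convention comes before any number: energies are given in electronic energy at ωB97M-V/def2-TZVP//B3LYP-D3(BJ)/def2-SVP in the gas phase, unless something else is named, and a barrier is counted from the separated molecules. For the climb to the saddle point the calculation gives a 2.6 kcal/mol barrier in electronic energy above the separated molecules at ωB97M-V/def2-TZVP//B3LYP-D3(BJ)/def2-SVP in the gas phase. The blind forecast of 10.0 kcal/mol for the barrier in electronic energy above the separated molecules at ωB97M-V/def2-TZVP//B3LYP-D3(BJ)/def2-SVP in the gas phase was 7.4 kcal/mol too high. The product side lies at a reaction energy in electronic energy between the separate, relaxed molecules of the two sides at ωB97M-V/def2-TZVP//B3LYP-D3(BJ)/def2-SVP in the gas phase that comes to -123.6 kcal/mol. On the energy of the whole step, the blind forecast of -72.0 kcal/mol for the reaction energy in electronic energy between the separate, relaxed molecules of the two sides at ωB97M-V/def2-TZVP//B3LYP-D3(BJ)/def2-SVP in the gas phase was 51.6 kcal/mol too high.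

The same saddle point can be quoted in other kinds of energy. With zero-point energy, going from electronic energy to electronic energy with zero-point energy at B3LYP-D3(BJ)/def2-SVP in the gas phase moves the barrier, counted from the separated molecules, by 0.8 kcal/mol, which counts as about the same. For the enthalpy, going from electronic energy to enthalpy at B3LYP-D3(BJ)/def2-SVP in the gas phase moves the barrier, counted from the separated molecules, by 0.5 kcal/mol, which counts as about the same. The next kind is another matter: going from electronic energy to free energy (harmonic, 1 atm) at B3LYP-D3(BJ)/def2-SVP in the gas phase raises the barrier, counted from the separated molecules, by 14.4 kcal/mol, and the result is a 16.9 kcal/mol barrier in free energy (harmonic, 1 atm) above the separated molecules at ωB97M-V/def2-TZVP//B3LYP-D3(BJ)/def2-SVP in the gas phase. In the treatment of low modes after Grimme, the entropy of each vibration lies between that of a harmonic oscillator and that of a free rotor, closer to the rotor the softer the vibration, while zero-point energy and enthalpy stay harmonic. This treatment yields a 17.1 kcal/mol barrier in free energy (low modes after Grimme, 1 atm) above the separated molecules at ωB97M-V/def2-TZVP//B3LYP-D3(BJ)/def2-SVP in the gas phase.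

The level of theory can be varied too, with the structures kept: on the geometries optimised at B3LYP-D3(BJ)/def2-SVP, the saddle point's and those of the minima on both sides, the barrier in electronic energy above the separated molecules in the gas phase comes to -3.6 kcal/mol at B3LYP-D3(BJ)/def2-SVP, 0.3 kcal/mol at B3LYP-D3(BJ)/def2-TZVP, -0.5 kcal/mol at PBE0-D3(BJ)/def2-TZVP, 3.6 kcal/mol at ωB97X-D/def2-TZVP and 2.6 kcal/mol at ωB97M-V/def2-TZVP. Against the geometry's own level, set against B3LYP-D3(BJ)/def2-SVP, B3LYP-D3(BJ)/def2-TZVP//B3LYP-D3(BJ)/def2-SVP raises the barrier, counted from the separated molecules, by 3.9 kcal/mol, both in electronic energy in the gas phase. With another functional, set against B3LYP-D3(BJ)/def2-SVP, PBE0-D3(BJ)/def2-TZVP//B3LYP-D3(BJ)/def2-SVP raises the barrier, counted from the separated molecules, by 3.0 kcal/mol, both in electronic energy in the gas phase. Finally, set against B3LYP-D3(BJ)/def2-SVP, ωB97X-D/def2-TZVP//B3LYP-D3(BJ)/def2-SVP raises the barrier, counted from the separated molecules, by 7.2 kcal/mol, both in electronic energy in the gas phase. Back at the level of the convention, changing the standard state gives a 15.2 kcal/mol barrier in free energy (low modes after Grimme, 1 M) above the separated molecules at ωB97M-V/def2-TZVP//B3LYP-D3(BJ)/def2-SVP in the gas phase.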